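Start with the groups in the drawing: `C[C:6]1=[CH:5][CH:2]=[CH:9]CC1.COC(=O)[C:4]#[C:7]C(F)(F)F>>COC(=O)[C:4]1=[C:7](C(F)(F)F)[C@:6]2(C)CC[C@H:9]1[CH:2]=[CH:5]2`. In the ring diene a methyl group sits on C6, one end of the diene, and C9, the other end, carries a hydrogen. C5 and C2, the inner diene carbons, carry hydrogens, and two methylene groups link C6 to C9 to complete the ring. On the alkyne, C4 carries the ester group and C7 carries the trifluoromethyl group. So the methyl-bearing end of the diene meets the trifluoromethyl end of the alkyne: C6-C7 and C9-C4 are the two new bonds. C6-C5 and C2-C9 drop to single bonds, C5-C2 rises to a double bond, and C7-C4 ends as a double bond.

As drawn, from left to right, this step is a Diels-Alder reaction with an alkyne as the dienophile.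

Turning an acyl group about its bond to the alkyne carbon can give more than one saddle point, and only one of them is given here, so its barrier is not shown to be the lowest; in a check of twelve reactions of ester and ketone alkynes (b3lyp-d3bj with def2-svp, three starts each, one group turned) two or three were found, the next about as high as the lowest on ten.

A forecaster saw these structures and no numbers. The forecaster reasoned that the ester and the trifluoromethyl group should pull the empty orbital of the alkyne low, and that the methyl group should lift the filled orbital of the diene. The forecaster argued that this match should bring the barrier below that of an unactivated pair. It expected a cost for building the quaternary centre at C6, but it judged the electronic activation to be the stronger effect. For the overall change, the forecaster reasoned that two pi bonds would be traded for two sigma bonds, and that the weak second pi bond of the alkyne should make the reaction exothermic. It expected part of that gain to be spent on the bicyclic framework and on placing the ester and trifluoromethyl groups cis on the new double bond, but it still expected a clearly downhill result.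

How high is the climb? The setting, unless another is named: electronic energy, ωB97M-V/def2-TZVP//B3LYP-D3(BJ)/def2-SVP, the gas phase, with a barrier measured from the separated molecules. The calculation finds a 13.2 kcal/mol barrier at ωB97M-V/def2-TZVP//B3LYP-D3(BJ)/def2-SVP in the gas phase, in electronic energy, above the separated molecules for this step. The blind forecast of 19.0 kcal/mol for the barrier in electronic energy above the separated molecules at ωB97M-V/def2-TZVP//B3LYP-D3(BJ)/def2-SVP in the gas phase came out 5.8 kcal/mol too high.

That figure is bare electronic energy, and a chemist planning a reaction wants to see what the other kinds of energy say about the same saddle point. Zero-point energy brings in a 14.6 kcal/mol barrier at ωB97M-V/def2-TZVP//B3LYP-D3(BJ)/def2-SVP in the gas phase, in electronic energy with zero-point energy, above the separated molecules.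

The enthalpy of activation is the heat that must be put in to take the starting molecules up to the saddle point at constant pressure, with vibrations and thermal motion counted. On that count the step has a 14.1 kcal/mol barrier at ωB97M-V/def2-TZVP//B3LYP-D3(BJ)/def2-SVP in the gas phase, in enthalpy, above the separated molecules.

Free energy comes next, and here the calculation shows a 29.9 kcal/mol barrier at ωB97M-V/def2-TZVP//B3LYP-D3(BJ)/def2-SVP in the gas phase, in free energy (harmonic, 1 atm), above the separated molecules. Handling the low modes after Grimme gives a 29.8 kcal/mol barrier at ωB97M-V/def2-TZVP//B3LYP-D3(BJ)/def2-SVP in the gas phase, in free energy (low modes after Grimme, 1 atm), above the separated molecules. The last choice is the standard state. With the harmonic treatment the step then has a 28.0 kcal/mol barrier at ωB97M-V/def2-TZVP//B3LYP-D3(BJ)/def2-SVP in the gas phase, in free energy (harmonic, 1 M), above the separated molecules. With the Grimme treatment it has a 27.9 kcal/mol barrier at ωB97M-V/def2-TZVP//B3LYP-D3(BJ)/def2-SVP in the gas phase, in free energy (low modes after Grimme, 1 M), above the separated molecules.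

Now to where the step leads. The path ends with a -53.3 kcal/mol reaction energy at ωB97M-V/def2-TZVP//B3LYP-D3(BJ)/def2-SVP in the gas phase, in electronic energy, between the minima at the two ends of the path. The geometry method by itself gives a -49.5 kcal/mol reaction energy at B3LYP-D3(BJ)/def2-SVP in the gas phase, in electronic energy, between the minima at the two ends of the path. The two sides as free molecules show a -60.1 kcal/mol reaction energy at ωB97M-V/def2-TZVP//B3LYP-D3(BJ)/def2-SVP in the gas phase, in electronic energy, between the separate, relaxed molecules of the two sides. The blind forecast of -44.0 kcal/mol for the reaction energy in electronic energy between the separate, relaxed molecules of the two sides at ωB97M-V/def2-TZVP//B3LYP-D3(BJ)/def2-SVP in the gas phase came out 16.1 kcal/mol too high.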